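The forecaster could see the drawn structures, the list of changing bonds and the question asked; it could see no energy, no distance and no bond order. The reactant is `NC[NH:6][C:1](=O)[CH:2](N)O`, and the products are `N[CH2:2]O` and `NC[N:6]=[C:1]=O`. Read off the drawings, N6 carries H6 and is bonded to C1, and C1 is bonded to C2, which bears an amino and a hydroxyl group. Between reactant and products C2-H6 forms, N6-H6 breaks and C2-C1 breaks. The reacting atoms N6, C1, C2 and H6 form a ring of four atoms at the transition state.

The forecaster reasoned that a ring of this size would force the hydrogen into a bent arrangement with poor overlap, and it expected a high barrier for that reason. It thought that the carbon substituent on N6 would act as a mild donor and that the carbonyl oxygen would stabilise the emerging fragment. The forecaster argued that the two lone-pair groups on C2 would work against any build-up of negative charge there, while it thought that they would also stabilise the new saturated centre. The barrier was therefore expected to come out somewhat below that of an unactivated four-centre elimination. On geometry, the forecaster reasoned that the electrons of the carbon-carbon bond would have to be largely redistributed, so that this bond should be strongly stretched at the saddle point. The new bond from carbon to hydrogen was expected to be noticeably longer than a finished one. The forecaster judged both changes to be about equally far along and concluded that the transition state would be central.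

The RGD1 data set reports no path followed from this saddle point at a DFT level; it assigned the saddle point to this reaction with a trained classifier. The saddle point and the energies are the set's: electronic energies at B3LYP-D3/TZVP in the gas phase, each side as the set optimised it, each molecule on its own. Ours, at B3LYP-D3(BJ)/def2-SVP on the set's geometries, are the bond orders (Wiberg, IAO basis) and the IAO charges.

The geometry of the four-atom ring comes before the energies. For the new bond to hydrogen, the optimised saddle point has a C2-H6 distance of 1.40 Å at the transition state; the forecast of 1.40 Å for C2-H6 is exactly the calculated value and counts as a hit. The bond that H6 gives up shows an N6-H6 distance of 1.34 Å. The link between the two fragments is found with a C2-C1 distance of 1.99 Å. On this carbon-carbon distance, the forecast of 2.15 Å for C2-C1 is 0.16 Å longer than the calculated value.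

The bond orders describe the same picture in another measure. Around H6 the analysis finds a bond order of 0.30 for C2-H6 and a bond order of 0.34 for N6-H6. The ring's other two edges carry a bond order of 0.41 for C2-C1 and a bond order of 1.54 for N6-C1. Expressed as shares of each bond's change, C2-H6 has made 32% of its change in bond order, and N6-H6 has made 62% of its change in bond order. For the carbon-carbon bond, C2-C1 has made 55% of its change in bond order. At the transition state, C2-H6 is less advanced than N6-H6, and at the transition state, C2-H6 is less advanced than C2-C1. By this measure, C2-H6 and C2-C1 are less evenly advanced than the forecaster expected. On average the three forming and breaking bonds stand at 50% of their change in bond order at the transition state. How evenly the changes are spread is given by a synchronicity of 0.83 at the transition state. As to where the saddle point lies between the two sides, the blind forecast that the transition state would be central holds: the transition state is central.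

The energies remain. Between the reactant and the two products the calculation gives a 24.0 kcal/mol reaction energy. The back reaction faces a reverse barrier above the separate products that comes to 66.0 kcal/mol. In the forward direction the four-atom ring comes with a barrier above the reactant that comes to 90.0 kcal/mol. The blind forecast of 50.0 kcal/mol for the barrier lies 40.0 kcal/mol under the calculated value.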